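Which bonds change in the step `Cl[C:1]([CH:2]=[CH2:8])=[CH2:3].c1ccc([C:4](c2ccccc2)=[S:9])cc1>>Cl[C:1]1=[CH:2][CH2:8][C:4](c2ccccc2)(c2ccccc2)[S:9][CH2:3]1`, and how high is its barrier? In `Cl[C:1]([CH:2]=[CH2:8])=[CH2:3]`, the chlorine sits on C1, which is joined to the methylene end C3 by a double bond and to C2 by a single bond. C2 bears one hydrogen and is double bonded to the other methylene end, C8. In `c1ccc([C:4](c2ccccc2)=[S:9])cc1`, C4 bears two phenyl rings and is double bonded to the sulfur atom S9. As drawn, from left to right, this step is a hetero-Diels-Alder reaction of a diene with a thiocarbonyl compound. The reacting atoms are the methylene ends C3 and C8 of the diene and the atoms C4 and S9 of the thiocarbonyl group. Two bonds form. C8-C4 joins one methylene end to the carbon that bears the phenyl rings. C3-S9 joins the other methylene end, the one next to the chlorine-bearing carbon, to sulfur. C4-S9 drops to a single bond, as do C1-C3 and C8-C2. C2-C1 rises to a double bond. The product, `Cl[C:1]1=[CH:2][CH2:8][C:4](c2ccccc2)(c2ccccc2)[S:9][CH2:3]1`, has a new six-membered ring of five carbons and one sulfur. In that ring, C4 bears its two phenyl rings, S9 and C8, while S9 links C4 to C3, and C3 and C8 are methylene groups.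

The two barriers told here count from the separated molecules; in this class two molecules meet at the saddle point; all at B3LYP-D3(BJ)/def2-SVP in the gas phase, the geometries and harmonic frequencies too. To the electronic barrier is added the change in zero-point energy, the energy that a molecule's vibrations keep even at absolute zero. This step's correction, +0.9 kcal/mol, is the barrier with zero-point energy, 10.0 kcal/mol, less the electronic barrier, 9.1 kcal/mol. A median correction of +1.4 kcal/mol comes from 148 counted steps of the class; the range +0.9 kcal/mol to +1.8 kcal/mol covers four of five; the step told here lies at the lower end of that range. A margin of 0.5 kcal/mol around the electronic barrier plus 1.4 kcal/mol took in at least four in five of these steps: keep it for a further step. 9.1 kcal/mol plus 1.4 kcal/mol makes 10.5 kcal/mol; computed: 10.0 kcal/mol; the gap, 0.5 kcal/mol, lies inside the margin. On the same geometries the more reliable ωB97M-V/def2-TZVP gives this step an electronic barrier of 16.3 kcal/mol.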